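Let us begin with what the forecaster has in front of it: the structures, the bonds that change, the level, the medium and the question asked. Every computed number stays hidden from it. On the board we draw `C[C:9](C)=[C:4]=O.C[C:1]#[C:6]c1ccoc1>>C[C:9]1(C)[C:4](=O)[C:6](c2ccoc2)=[C:1]1C`. The step drawn here, read from left to right, is a [2+2] cycloaddition of a ketene with an alkyne to a cyclobutenone. Partner A is `C[C:9](C)=[C:4]=O`, which bears C4 and C9, and partner B is `C[C:1]#[C:6]c1ccoc1`, which bears C1 and C6. The drawing shows two bonds that form, C9-C1 and C4-C6. C9 bears two methyl groups and C4 bears the oxygen. C1 bears a methyl group and C6 bears the furan ring. The product carries a four-membered ring.

From these structures the forecaster reasoned that C4 should be strongly electrophilic because the carbon-oxygen double bond would pull density away from it. It reasoned that the alkyne should be the nucleophile and that the furyl ring on C6 and the methyl group on C1 would both raise its donor ability. The forecaster inferred that the step should be concerted but markedly asynchronous, with C4-C6 developing well ahead of C9-C1. At the saddle point C4-C6 should be a partly made bond, and C9-C1 should still be long. The two methyl groups on C9 were thought to keep C9-C1 long as well. The forecaster judged that an alkyne would be a poorer partner for a ketene than an alkene. It expected the methyl groups on C9 to raise the barrier and the furyl ring to lower it. It guessed a figure for the barrier above the complex of the two partners and a length for each new bond. The forecaster concluded that the transition state should be central overall, with one bond substantially made and the other barely started.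

Now we go to the saddle point itself, and we take C4-C6 now. The optimised structure has C4-C6 measuring 1.71 Å at the transition state, and the forecast of 2.05 Å for C4-C6 came out 0.34 Å too long. Then the other new bond, where the calculation finds C9-C1 measuring 2.76 Å. The forecast of 2.75 Å for C9-C1 came out 0.01 Å too short, which counts as a hit. For scale we write beside them C4-C6 measuring 1.49 Å at the product end of the path and C9-C1 measuring 1.54 Å.

How far have the bonds come? Bond orders are Wiberg bond orders in the IAO basis and charges are IAO charges, at B3LYP-D3(BJ)/def2-SVP. We note a C4-C6 bond order of 0.59 at the transition state beside a C9-C1 bond order of 0.16. The two links already present in the partners carry a C9-C4 bond order of 1.45 and a C6-C1 bond order of 2.12. C4-C6 stands at 58% of its change in bond order, and C9-C1 stands at 17% of its change in bond order. The two forming bonds have made 37% of their change in bond order on average. Our board also takes a synchronicity of 0.45 at the transition state. The blind forecast that the transition state would be central does not hold: the saddle point is early.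

We turn to the flow of charge between the two molecules. Partner B has given up 0.25 e of charge at the transition state, and partner A has taken up 0.25 e of charge at the transition state. The frontier orbitals give us one comparison to write down. The gap from the HOMO of partner A to the LUMO of partner B at B3LYP-D3(BJ)/def2-SVP, 5.6 eV, is larger than the gap from the HOMO of partner B to the LUMO of partner A at B3LYP-D3(BJ)/def2-SVP, 5.2 eV.

Energies come next on the board. What follows is electronic energy at ωB97X-D/def2-SVP on geometries from B3LYP-D3(BJ)/def2-SVP in the gas phase wherever nothing else is named, with each barrier counted from the complex of the two partners. What does it cost to bend the partners into this geometry? The electronic distortion energy of partner B at B3LYP-D3(BJ)/def2-SVP in the gas phase, 8.9 kcal/mol, is smaller than that of partner A, 31.1 kcal/mol. Against that bill stands an electronic interaction energy of -21.2 kcal/mol between the two distorted partners at the transition state at B3LYP-D3(BJ)/def2-SVP in the gas phase. For the whole path we enter a reaction energy in electronic energy between the minima at the two ends of the path at ωB97X-D/def2-SVP//B3LYP-D3(BJ)/def2-SVP in the gas phase that comes to -49.0 kcal/mol. One height goes on the board with its own reference, a barrier in electronic energy above the separated molecules at B3LYP-D3(BJ)/def2-SVP in the gas phase that comes to 18.7 kcal/mol. Our last entry is a barrier in electronic energy above the complex of the two partners at ωB97X-D/def2-SVP//B3LYP-D3(BJ)/def2-SVP in the gas phase that comes to 27.4 kcal/mol. The blind forecast of 27.0 kcal/mol for the barrier in electronic energy above the complex of the two partners at ωB97X-D/def2-SVP//B3LYP-D3(BJ)/def2-SVP in the gas phase came out 0.4 kcal/mol too low, which counts as a hit.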